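In the reaction `COC(=O)[c:2]1nc[cH:8][n:4][n:9]1.COB(OC)[C:5]#[CH:7]>>COB(OC)[c:5]1[c:2](C(=O)OC)nc[cH:8][cH:7]1.[N:4]#[N:9]`, a methyl ester group sits on C2 of the ring of the left-hand molecule, and a dimethoxyboryl group sits on C5 of the alkyne. As drawn, from left to right, this step is a Diels-Alder reaction of a triazine or pyridazine with an alkyne in which dinitrogen leaves in the same kinetic step. From the saddle point the path followed at this level leads down to the aromatic ring and dinitrogen and passes the bicyclic adduct's geometry without stopping at a minimum. The molecule on the left is a six-membered ring of three nitrogens and three carbons. Within it, N9 and N4 are neighbours; N9 is bonded to C2, and N4 is bonded to C8, which carries a hydrogen. C2 is also bonded to the third ring nitrogen, and one further ring carbon, bearing hydrogen, links that nitrogen to C8. The second reactant is a terminal alkyne: C5 is triply bonded to C7, C7 carries a hydrogen, and the boron on C5 holds two methoxy groups. Two molecules stand on the product side. One is a pyridine, a six-membered ring with one nitrogen; the other is dinitrogen, made up of N4 and N9 joined by a triple bond. C2-C5 and C8-C7 are the new bonds, and they set the two alkyne carbons into the ring in the place of N9 and N4. C2-N9 and N4-C8 are gone. The C5-C7 link, triple in the alkyne, is a ring bond of the pyridine. The boron and ester groups stand on neighbouring ring carbons, C5 and C2, and the hydrogens of C7 and C8 also stand on neighbouring ring carbons. Each reaction energy is taken between the separate, relaxed molecules of the two sides; the energies are electronic, in the gas phase; the geometries come from B3LYP-D3(BJ)/def2-SVP and stay the same at both levels. This step's reaction energy is -101.0 kcal/mol at B3LYP-D3(BJ)/def2-SVP and -102.1 kcal/mol at ωB97M-V/def2-TZVP: the reaction energy shifts by -1.1 kcal/mol. Within the class, over 156 counted steps, the median shift is -2.1 kcal/mol, with eight of ten between -3.2 kcal/mol and -1.1 kcal/mol; this step is among those counted and lies at the upper end of that span. Given a further step of the class, the estimate of the reaction energy at ωB97M-V/def2-TZVP is the value at B3LYP-D3(BJ)/def2-SVP less 2.1 kcal/mol; the margin is 1.1 kcal/mol, that span's farthest reach from its median; that margin is on the change of level alone. This step by the rule: -101.0 kcal/mol less 2.1 kcal/mol comes to -103.1 kcal/mol; at ωB97M-V/def2-TZVP the calculation gives -102.1 kcal/mol; the difference, 1.0 kcal/mol, is inside the margin.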